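Question: in the reaction `COc1ccc([C:9]#[N+:3][CH2-:8])cc1.CC(=O)[C:6]#[CH:7]>>COc1ccc([C:9]2=[N:3][CH2:8][CH:7]=[C:6]2C(C)=O)cc1`, which bonds change, and how high is the barrier of this step?

Two bonds have to be made, C9-C6 and C8-C7, and no bond has to be broken outright. C6-C7 drops from a triple to a double bond. One reactant is a nitrile ylide: C9 carries the para-methoxyphenyl group and is triply bonded to N3, and N3 is singly bonded to the methylene end C8. As drawn, N3 bears a formal positive charge and C8 a formal negative charge. The other reactant is an alkynyl ketone: C6 carries the acetyl group, and C7 is the terminal alkyne carbon with its hydrogen.

The labels fix the orientation of the addition: the aryl-bearing carbon C9 joins the acetyl-bearing carbon C6, and the methylene end C8 joins the terminal carbon C7. The product as drawn holds a five-membered ring with one nitrogen and carries no formal charges. Going round the ring one meets C9, N3, C8, C7 and C6. Of these, C9, N3 and C8 come from the ylide, and C6 and C7 come from the alkyne. In the product, N3 is doubly bonded to C9 and singly bonded to C8, and C8 holds two hydrogens. C7 keeps its hydrogen and is doubly bonded to C6. The aryl group stays on C9 and the acetyl group stays on C6. The saddle point of this step lies between the reactants and the product, and the question left is the height of its barrier.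

Energies are electronic, at B3LYP-D3(BJ)/def2-SVP; the barrier is counted from the complex of the two partners; each number in a solvent rests on single points at the gas-phase geometries and is set against the gas phase; 0.5 kcal/mol or less counts as about the same. The calculation gives this step a barrier of 3.5 kcal/mol in the gas phase. In the conductor-like model acetonitrile lowers the barrier by 0.9 kcal/mol and toluene lowers it by 0.5 kcal/mol: the second counts as about the same as in the gas phase. In SMD acetonitrile lowers the barrier by 0.8 kcal/mol and toluene lowers it by 0.4 kcal/mol: the second counts as about the same as in the gas phase. The conductor-like model and SMD lie within 0.5 kcal/mol of each other in the barrier, for each solvent. By charge is meant the IAO charge. The labelled atoms are C9, the aryl-bearing carbon of the ylide, then N3, its nitrogen, C8, its methylene end, and C6 and C7, the two alkyne carbons; at them C9-C6 and C8-C7 form, and C6-C7 drops to a double bond. At the transition state the labelled atoms bear about as much charge, signs aside, as at the reactant end of the path. Take 100 steps computed alike whose labelled atoms bear about as much charge, signs aside, at the transition state: acetonitrile in the conductor-like model lowers the barrier in 51 of them, leaves it about the same in 33 and raises it in 16; this step is among the 51 with the lower barrier; in SMD acetonitrile lowers this step's barrier.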